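`CC[C@:8]1(C)[CH2:5][N:3]1[N:9]=O`

Which ring bond to N3 gives way first? I write the step down as drawn: `CC[C@:8]1(C)[CH2:5][N:3]1[N:9]=O>>CC[C:8](C)=[CH2:5].O=[N+:9]=[N-:3]`. As drawn, from left to right, this step is a cheletropic loss of nitrous oxide from an N-nitrosoaziridine.

I start with the reactant. It holds a three-membered ring. N3, C5 and C8 are its members. C8 bears a methyl group and an ethyl group. C5 is a methylene end with neither. The nitroso group stands on N3, through N9.

Now I list the changes. Two bonds have to break: C8-N3 and C5-N3. C8-C5 rises to a double bond, and that gives the alkene `C=C(C)CC`. N3-N9 rises to a double bond as well, and N3 leaves with N9 and the oxygen as `[N-]=[N+]=O`.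

The two ring carbons are plainly different, one with two carbon groups and one with none. Do they let go of N3 evenly? I go to the transition state to find out.

The ring begins with C8-N3 at 1.45 Å at the reactant end of the path and C5-N3 at 1.44 Å. The saddle point shows lengths of 2.03 Å for C8-N3 and 1.57 Å for C5-N3 at the transition state.

The charges are IAO charges and the bond orders are of Wiberg's kind, in the IAO basis, at B3LYP-D3(BJ)/def2-SVP.

How far has each breaking bond come? C8-N3 has made 58% of its change in bond order at the transition state, and C5-N3 has made 18% of its change in bond order. I take the sequence next. Along the path C8-N3 changes before C5-N3.

Does this split the step into two separate events? Along the path the bonds change in one stage, with a synchronicity of 0.46 at the transition state. Where does the saddle point lie between the two ends? The transition state is early, and the two breaking bonds have made 38% of their change in bond order on average at the transition state.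

What of the bonds that gain order? At the saddle point I read C8-C5 with a bond order of 1.16 and N3-N9 with a bond order of 1.48.

One more question about the stretched bond: where does its electron density go? I compare each atom with itself. N3 carries a charge of -0.13 e on N3 at the reactant end of the path and a charge of -0.26 e on N3 at the transition state. C8 carries a charge of 0.14 e on C8 at the reactant end of the path and a charge of 0.19 e on C8 at the transition state.

That settles the structures, and I turn to the cost. Unless something else is named, an energy here is an electronic energy at B3LYP-D3(BJ)/def2-TZVP on geometries from B3LYP-D3(BJ)/def2-SVP in the gas phase, and a barrier is counted from the minimum at the reactant end of the path.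

How high is the pass? The calculation gives a barrier in electronic energy above the minimum at the reactant end of the path at B3LYP-D3(BJ)/def2-TZVP//B3LYP-D3(BJ)/def2-SVP in the gas phase that comes to 18.5 kcal/mol.

Where does the step end? The path closes with a reaction energy of -29.9 kcal/mol in electronic energy between the minima at the two ends of the path at B3LYP-D3(BJ)/def2-TZVP//B3LYP-D3(BJ)/def2-SVP in the gas phase. On the same geometries the more reliable ωB97M-V/def2-TZVP gives this step a barrier of 25.1 kcal/mol and a reaction energy of -22.7 kcal/mol.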